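`[H]/N=[CH:8]\[C:4](O)=[C:3](\C)[O:9]C`

The ring of four reacting atoms at the saddle point, C3, C4, C8 and O9, is the place where the bonds change in this case: `[H]/N=[CH:8]\[C:4](O)=[C:3](\C)[O:9]C>>[H]/N=[CH:8]\[O:9]C.C[C:3]#[C:4]O`. A carbon-oxygen bond forms, a carbon-carbon bond breaks, a carbon-oxygen bond breaks and a carbon-carbon double bond becomes a triple bond: this step and the other members of its class, steps that start from one molecule, taken from a public data set and computed anew, share this pattern of bonds. Membership goes by the changing bonds and by which of them share an atom, not by what else the molecule bears; the largest member has 10 non-hydrogen atoms. The reactant `[H]/N=[CH:8]\[C:4](O)=[C:3](\C)[O:9]C` is a single open-chain molecule of eight non-hydrogen atoms, drawn without formal charge and built on the double bond C4-C3. C4 carries a hydroxyl group and, by a single bond, C8. C8 bears one hydrogen and a double bond to a nitrogen that carries a hydrogen of its own, an imine end. C3 carries a methyl group and the methoxy oxygen O9. In the reactant, C8 and O9 stand at the two ends of the chain C8, C4, C3, O9. Between these two end atoms the new bond C8-O9 forms. The bonds C4-C8 and C3-O9 break. C4-C3 rises to a triple bond. Two molecules result from the one. In `[H]/N=[CH:8]\[O:9]C`, C8 bears O9 in place of C4, next to its hydrogen and its double bond to nitrogen. In `C[C:3]#[C:4]O`, the new triple bond joins C3 and C4, with C3 now bearing the methyl group as its one substituent and C4 the hydroxyl group as its one substituent. B3LYP-D3(BJ)/def2-SVP for energies, geometries and harmonic frequencies alike, an ideal gas at 298.15 K and 1 atm; in this class one molecule passes through the saddle point, and barriers count from the minimum at the reactant end of the path. To reach a free energy of activation the electronic barrier is corrected for zero-point energy, for thermal enthalpy and, through minus the temperature times its change, for entropy. In electronic energy the barrier is 87.3 kcal/mol, in free energy 85.0 kcal/mol: this step's correction comes to -2.3 kcal/mol. 78 of this class's steps give a median correction of -3.0 kcal/mol; their middle four fifths span -4.5 kcal/mol to -2.0 kcal/mol; the step told here lies inside that range. To estimate a further step of this class, take 3.0 kcal/mol off its electronic barrier and expect to be within 1.5 kcal/mol, as for at least four in five counted steps. For this step the median correction gives 84.3 kcal/mol, the computed barrier 85.0 kcal/mol: a gap of 0.7 kcal/mol, inside the margin.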